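`C/[N:7]=[N+:6](\C)[N-:3]C(=O)C(F)(F)F.c1cncc([C:2]#[CH:1])c1`

Methyl groups on N7 and N6, a trifluoroacetyl group on N3, a pyridine ring on C2 and a hydrogen on C1 are what the reacting atoms carry in `C/[N:7]=[N+:6](\C)[N-:3]C(=O)C(F)(F)F.c1cncc([C:2]#[CH:1])c1>>C[N:7]1[N:6](C)[N:3](C(=O)C(F)(F)F)[C:2](c2cccnc2)=[CH:1]1`. The step drawn here, read from left to right, is a 1,3-dipolar cycloaddition of an azimine to an alkyne. In the azimine `C/[N:7]=[N+:6](\C)[N-:3]C(=O)C(F)(F)F`, the three nitrogens form an open chain: N7 is doubly bonded to N6, and N6 is singly bonded to N3. N6 bears the formal positive charge and N3 the formal negative charge, and N3 is bonded directly to the carbonyl carbon of its acyl group. In the alkyne `[CH:1]#[C:2]c1cccnc1`, C2 is the internal alkyne carbon, attached to the ring carbon meta to the pyridine nitrogen, and C1 is the terminal alkyne carbon, triply bonded to C2. Two bonds form: N7-C1 and N3-C2. N7-N6 drops to a single bond, and C1-C2, triple in the alkyne, is drawn as a double bond in the product `C[N:7]1[CH:1]=[C:2](c2cccnc2)[N:3](C(=O)C(F)(F)F)[N:6]1C`. That product contains a ring of five atoms, in which the acylated N3 is the neighbour of C2, the carbon bearing the pyridine ring, and the methylated N7 is the neighbour of C1, the carbon bearing hydrogen. No atom of the product carries a formal charge. Barriers are told in electronic energy, at B3LYP-D3(BJ)/def2-SVP; nothing was optimised in a solvent model: the gas-phase geometries are kept, and the energy in such a model is computed on them as they are; each barrier stands above the separated molecules. This step's barrier is 10.5 kcal/mol in a conductor-like polarizable continuum model of acetonitrile and 9.4 kcal/mol in the SMD (solvation model based on density) continuum model of acetonitrile; that makes a shift of -1.1 kcal/mol. Across the 418 steps counted in this class, this change of model moves the barrier by -1.0 kcal/mol in the median; -1.5 kcal/mol to -0.5 kcal/mol covers eight of ten steps; this step, itself counted, lies within that span. For a further step that belongs to this class, take 1.0 kcal/mol off its barrier in the conductor-like model of acetonitrile to estimate the one in the SMD model of acetonitrile, plus or minus 0.5 kcal/mol (so far does the span reach from its median); no error of a continuum model is in that margin, only the spread of the shift. Taking this step as the case, 10.5 kcal/mol less 1.0 kcal/mol is 9.5 kcal/mol; in the SMD model of acetonitrile the calculation finds 9.4 kcal/mol, a distance of 0.1 kcal/mol, inside the margin; had nothing been taken off, 1.1 kcal/mol would lie between the two. On the same geometries the more reliable ωB97M-V/def2-TZVP puts this step's gas-phase barrier 7.9 kcal/mol higher than B3LYP-D3(BJ)/def2-SVP does.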